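`COc1ccc(-[c:6]2[n:9][n:7][n:4](C)[n:2]2)cc1`

One position varies in this series: the group on C6 of a ring made almost entirely of nitrogen. Four groups are tried there: 4-methoxyphenyl in `COc1ccc(-[c:6]2[n:9][n:7][n:4](C)[n:2]2)cc1`, trifluoromethyl in `Cn1nnc(C(F)(F)F)n1`, 4-chlorophenyl in `Cn1nnc(-c2ccc(Cl)cc2)n1` and 4-nitrophenyl in `Cn1nnc(-c2ccc([N+](=O)[O-])cc2)n1`.

What do the four reactants share? Each holds a five-membered ring of one carbon and four nitrogen atoms, with a methyl group on one of the nitrogens. Going round the ring from the carbon, the labels run C6, N9, N7, N4, N2 and back to C6. The methyl group stands on N4. As drawn, the ring carries no formal charge.

What happens to that ring? For the 4-methoxyphenyl member the reaction is written `COc1ccc(-[c:6]2[n:9][n:7][n:4](C)[n:2]2)cc1>>COc1ccc([C:6]#[N+:2][N-:4]C)cc1.[N:9]#[N:7]`, and the other three members use the same labels on the same ring atoms. Two bonds break, C6-N9 and N4-N7. These are the two ring bonds on either side of N7-N9. The pair N7 and N9 departs as dinitrogen, `[N:9]#[N:7]`. What stays behind is an open chain, here `C[N-:4][N+:2]#[C:6]c1ccc(OC)cc1`. In that chain C6 holds a triple bond to N2, N2 carries a positive formal charge, and N4 carries a negative formal charge and still bears its methyl group. The bonds C6-N2 and N7-N9 stand in the ring already, and both are triple bonds in the products as drawn.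

Where does the variation stand relative to these atoms? In all four members the group is attached at C6, an atom of the ring, and everything that differs lies outside the ring. Three members carry a phenyl ring on C6, joined through one of its carbons. Each of these has its substituent on the carbon opposite that junction: a methoxy group, a chlorine atom or a nitro group. The trifluoromethyl member has no such ring. Its C6 bears a single carbon, and that carbon bears three fluorine atoms. As drawn, then, the series falls into two groups: three members with a phenyl ring between C6 and the atoms that change, and one member with fluorine atoms attached to the carbon next to C6.

How high does the barrier stand, and how wide is the spread over the four? A convention comes first. Unless something else is named, an energy here is an electronic energy at ωB97M-V/def2-TZVP on geometries from B3LYP-D3(BJ)/def2-SVP in the gas phase, and a barrier is counted from the reactant at its lowest located minimum. Taking the member with the methoxy group and the member with the fluorine atoms, the calculation finds that the barrier in electronic energy above the reactant at its lowest located minimum at ωB97M-V/def2-TZVP//B3LYP-D3(BJ)/def2-SVP in the gas phase for the trifluoromethyl member, 52.6 kcal/mol, is higher than that for the 4-methoxyphenyl member, 51.4 kcal/mol. Within the remaining two phenyl members, the barrier in electronic energy above the reactant at its lowest located minimum at ωB97M-V/def2-TZVP//B3LYP-D3(BJ)/def2-SVP in the gas phase for the 4-chlorophenyl member, 52.2 kcal/mol, and that for the 4-nitrophenyl member, 52.6 kcal/mol, are about the same. Over all four reactants the computed barriers span a range of 1.2 kcal/mol between the lowest and the highest value of the barrier in electronic energy above the reactant at its lowest located minimum at ωB97M-V/def2-TZVP//B3LYP-D3(BJ)/def2-SVP in the gas phase in the series. Beside that figure stands a range of 1.1 kcal/mol between the lowest and the highest value of the barrier in electronic energy above the reactant at its lowest located minimum at B3LYP-D3(BJ)/def2-SVP in the gas phase in the series.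

Which other quantity changes from member to member? A barrier compares the transition state with the reactant. A second energy compares the reactant with what comes out of it, the open chain and dinitrogen. Does that energy differ across the four? In rising order of the reaction energy in electronic energy between the separate, relaxed molecules of the two sides at ωB97M-V/def2-TZVP//B3LYP-D3(BJ)/def2-SVP in the gas phase: the trifluoromethyl member, 26.5 kcal/mol; the 4-methoxyphenyl member, 28.0 kcal/mol, and the 4-chlorophenyl member, 28.8 kcal/mol, about the same; the 4-nitrophenyl member, 30.5 kcal/mol.

What does the transition state itself look like? The two bonds that break are the ones to look at, and the length of each can be read at the saddle point. For C6-N9, the optimised structures give this: in rising order of the length of C6-N9 at the transition state: the trifluoromethyl member, 1.79 Å; the 4-chlorophenyl member, 1.83 Å, and the 4-methoxyphenyl member, 1.83 Å, and the 4-nitrophenyl member, 1.83 Å, about the same. The other breaking bond comes member by member, with N4-N7 measuring 2.12 Å at the transition state of the 4-methoxyphenyl member and N4-N7 measuring 2.28 Å at the transition state of the trifluoromethyl member. The two remaining phenyl members have N4-N7 measuring 2.15 Å at the transition state of the 4-chlorophenyl member and N4-N7 measuring 2.21 Å at the transition state of the 4-nitrophenyl member.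

A length is one measure of a bond, and a bond order is another. By bond order is meant the Wiberg bond order in the IAO basis, at B3LYP-D3(BJ)/def2-SVP. How far has each breaking bond come at the transition state? With the methoxy group on the phenyl ring, C6-N9 has covered 62% of the way to its product bond order at the transition state of the 4-methoxyphenyl member, and N4-N7 has covered 73% of the way to its product bond order. With the fluorine atoms in place of a phenyl ring, C6-N9 has covered 62% of the way to its product bond order at the transition state of the trifluoromethyl member, and N4-N7 has covered 80% of the way to its product bond order. The chlorine atom gives the next pair: C6-N9 has covered 63% of the way to its product bond order at the transition state of the 4-chlorophenyl member, and N4-N7 has covered 75% of the way to its product bond order. The nitro group gives the remaining pair: C6-N9 has covered 63% of the way to its product bond order at the transition state of the 4-nitrophenyl member, and N4-N7 has covered 78% of the way to its product bond order.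

Where does that place the saddle point on the way from the ring to the open chain and dinitrogen? The transition state is late in all four members.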